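How high is the barrier when an amino group closes a ring onto an alkyne held by gold? The step is this: `[Au+:1]<-1(<-[P:4](C(C)(C)C)(C(C)(C)C)C)<-[C:7](#[C:3]1C)c1c(N)c(C(=O)OCC)n(c1[NH2:6])-n1c(nc2ccccc2c1=[O:5])C>>[Au:1](<-[P:4](C)(C(C)(C)C)C(C)(C)C)[C:7]1=[C:3]([NH2+:6]c2n(c(c(N)c12)C(=O)OCC)-n1c(=[O:5])c2c(cccc2)nc1C)C`. What happens here is the closure of a five-membered ring by a neighbouring heteroatom on a gold-bound alkyne. At the start, Au1 holds the C7-C3 triple bond side-on and is also bonded to P4. The ligands of Au1 at the start include di-tert-butylmethylphosphine. The neural network potential OrbMol v2 provided energies and geometries. The alkyne carbon C3 carries a methyl group, and C7 is bonded to a pyrrole. That pyrrole also bears the amino nitrogen N6, another amino group and an ethyl ester, and its ring nitrogen is bonded to a methyl-substituted quinazolinone that holds the carbonyl oxygen O5. As the drawing has it, C3-N6 forms, and Au1-C3 breaks. In the end structure, C3, C7, N6 and a pair of pyrrole carbons form the new ring, Au1 is bonded to C7 and P4, and N6 is an ammonium nitrogen still carrying H6. Only this one step of the cycle was calculated. The whole holds one positive charge, with no counterion.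

The forecaster had the drawing, the kind of step, the method and a note on the starting form, but no number. The forecaster judged that the strongly donating phosphine left gold a moderate rather than fierce activator, acting through electronics more than through crowding. The electron-rich aminopyrrole was taken to stabilise positive charge at C7, whereas attack needed that charge at C3, and the methyl on C3 offset this polarisation only in part. It judged N6 a weak nucleophile, its lone pair being shared with a pyrrole made electron-poor by the ester and the quinazolinone on the ring nitrogen. It reasoned that the endo closure also forced a poor angle of approach and a strained fused bicycle, which pointed to a substantial barrier. With no proton leaving, the forecaster reasoned that N6 had to become a localised ammonium charge cut off from the pyrrole, a costly change. The strong gold-vinyl bond at C7 and a probable hydrogen bond from H6 to O5 were thought to recover only part of that cost, leaving the step uphill. It expected an uphill step to have a fairly late saddle point, with the new bond to N6 already well formed and gold slipped largely onto C7.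

OrbMol v2 imitates ωB97M-V/def2-TZVPD, and a small network taught at that level on similar steps corrected the electronic energies. The electronic energies hold no zero-point energy. Barriers are counted from the starting minimum, in gas-phase electronic energy, if nothing else is said. The path passes through a saddle point 24.3 kcal/mol above the start in electronic energy. The path was followed from one initial conformer. On the barrier in electronic energy the forecaster gave 20.0 kcal/mol, which is 4.3 kcal/mol too low. The step ends 12.9 kcal/mol above its start in electronic energy. The guess for the end minus the start in electronic energy, 8.0 kcal/mol, came out 4.9 kcal/mol too low. The second minimum faces a return barrier of 11.4 kcal/mol in electronic energy. The path carries 26.4 kcal/mol as the free energy of activation at 298 K and one atmosphere (Grimme's treatment of low modes). Thermal terms come from the potential without the correction. In free energy at 298 K the end lies at 18.7 kcal/mol against the start.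

The geometry begins at the metal. In the first minimum Au1-C7 is 2.32 Å, at the transition state 2.10 Å, in the second minimum 2.06 Å. At the transition state Au1-P4 reads 2.31 Å; it is 2.30 Å in the first minimum and 2.32 Å in the second minimum. The angle P4-Au1-C7 passes from 177° at the saddle point to 179° in the second minimum. At the transition state C7-C3 is 1.27 Å; it is 1.23 Å in the first minimum and 1.34 Å in the second minimum. The angle Au1-C7-C3 passes from 72° in the first minimum to 113° at the saddle point and to 128° in the second minimum. At the saddle point the contact H6···O5 reads 2.3 Å; it is 4.1 Å in the first minimum and 1.9 Å in the second minimum. The ring closure itself comes last. At the transition state C3-N6 is 2.21 Å, in the second minimum 1.54 Å. On C3-N6 in the transition state the forecaster gave 1.90 Å, which is 0.31 Å too short. Au1-C3 is 2.85 Å at the transition state, against 2.26 Å in the first minimum and 3.07 Å in the second minimum. The forecast of 2.85 Å for Au1-C3 in the transition state met the computed value.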